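Read from the left-hand structure of `CO[C@@]1(C)C[C@H:2]2[N:9]=[N:7][C@@H:8]1[CH:6]=[N:4]2>>CO[C@@]1(C)C[CH:2]=[N:4][CH:6]=[CH:8]1.[N:7]#[N:9]`, the reacting atoms carry hydrogen as their only substituent: C2, C6 and C8 each bear a single hydrogen, and N4, N7 and N9 bear none. The groups that mark this molecule stand on the neighbouring atoms. Next to C8 sits a quaternary ring carbon with a methoxy group and a methyl group; next to C2 sits a methylene group, and these two neighbours are bonded to each other. C2 and C8 are the bridgeheads of a bicyclic skeleton, joined by three bridges of two atoms each: the azo bridge of N9 and N7, the imine bridge of N4 and C6, and the saturated bridge of the methylene group and the quaternary carbon. Any two of the bridges close a six-membered ring with the bridgeheads, and the skeleton holds three such rings.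

The azo bridge is the part that leaves. C8-N7 breaks, N9-C2 breaks, and the two nitrogen atoms depart as the molecular nitrogen on the right, `N#N`. The remaining atoms make up `CO[C@]1(C)[CH:8]=[CH:6][N:4]=[CH:2]C1`, which is the six-membered ring of the reactant that contains the imine bridge and the saturated bridge. Its carbon-nitrogen double bond now stands between N4 and C2, and C6 and C8 share a carbon-carbon double bond. Every carbon keeps its hydrogens, and the methoxy and methyl groups stay on their carbon.

No structure was relaxed in a solvent: each number there rests on single points at the gas-phase geometries and is set against the gas phase; energies are electronic, at B3LYP-D3(BJ)/def2-SVP, the barrier counted from the minimum at the reactant end of the path; 0.5 kcal/mol or less counts as about the same. The calculation gives this extrusion a barrier of 7.4 kcal/mol in the gas phase. For acetonitrile, the conductor-like model raises the barrier by 1.9 kcal/mol; SMD raises it by 2.4 kcal/mol. For toluene, the conductor-like model raises the barrier by 1.1 kcal/mol; SMD raises it by 1.1 kcal/mol. Acetonitrile leaves the barrier 0.8 kcal/mol above where toluene leaves it, both in the conductor-like model. The carbon bearing the methoxy group is bonded to C8 in both `CO[C@@]1(C)C[C@@H:2]2[N:4]=[CH:6][C@H:8]1[N:7]=[N:9]2` and `CO[C@]1(C)[CH:8]=[CH:6][N:4]=[CH:2]C1`. Charges are IAO charges. The labelled atoms are the bridgeheads C2 and C8, the azo nitrogens N7 and N9, and the imine atoms N4 and C6; at them C8-N7 and N9-C2 break, N7-N9 rises to a triple bond, C8-C6 and C2-N4 each rise to a double bond, and N4-C6 drops to a single bond. The labelled atoms bear about as much charge, whatever its sign, at the transition state as at the reactant end of the path. Take 100 steps computed alike whose labelled atoms bear about as much charge, signs aside, at the transition state: acetonitrile in the conductor-like model lowers the barrier in 51 of them, leaves it about the same in 33 and raises it in 16; this step is among the 16 with the higher barrier; in SMD acetonitrile raises this step's barrier.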